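How high is the barrier of the step `C[C:5](N)([CH2:2]O)[CH2:4][CH:9]=O>>C[C:5](N)=[CH2:4].O=[CH:9][CH2:2]O`, and what do I allow for on a next step of its kind?

The bond to be made is C2-C9, and the bonds to be broken are C5-C2 and C4-C9; C5-C4 rises to a double bond. By its class are meant the steps of two public data sets, computed anew, that share its pattern of bonds formed, broken and changed in order between the same elements.

Now look at what sits on those atoms. The reactant, `C[C:5](N)([CH2:2]O)[CH2:4][CH:9]=O`, is an open-chain amino alcohol that ends in an aldehyde group, and it carries no formal charge. Its centre is C5, a carbon with four substituents and no hydrogen: a methyl group, an amino group, the methylene carbon C2 and the methylene carbon C4. C2 bears the hydroxyl group. C4 links C5 to C9, and C9 is the aldehyde carbon, with its oxygen and one hydrogen. All four reacting atoms are carbons, and in the reactant they lie along the chain C2, C5, C4, C9.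

No hydrogen changes its partner in this step: C2 and C4 each keep two, and C9 keeps one. The methyl and amino groups stay on C5, the hydroxyl group stays on C2, and the oxygen stays on C9. At the saddle point the reacting atoms form a ring of four atoms, running C2, C5, C4, C9 and back to C2.

One molecule gives two. The new C2-C9 bond belongs to `O=[CH:9][CH2:2]O`, hydroxyacetaldehyde, in which the aldehyde carbon C9 now bears C2. The new double bond belongs to `[CH2:4]=[C:5](C)N`, in which C5 bears the methyl and amino groups and C4 is a terminal methylene.

The geometries come from B3LYP-D3(BJ)/def2-SVP; the barriers, electronic energies in the gas phase, count from the minimum at the reactant end of the path. At B3LYP/def2-SVP this step's barrier is 58.2 kcal/mol, at B3LYP-D3(BJ)/def2-SVP 57.3 kcal/mol: a move by -0.9 kcal/mol. Of its class 413 steps are computed alike: for them that move has a median of -0.5 kcal/mol, and eight of ten lie between -1.3 kcal/mol and +0.1 kcal/mol: this step lies inside that span. Between B3LYP/def2-SVP and B3LYP-D3(BJ)/def2-SVP the class's median move is small, -0.5 kcal/mol: on a next step of this class computed alike it is the allowance that counts: 0.8 kcal/mol around the barrier at B3LYP/def2-SVP with the median added, as in eight of ten or more of these steps. This step's own sum, 57.7 kcal/mol, misses its barrier at B3LYP-D3(BJ)/def2-SVP by 0.4 kcal/mol: within the allowance; without the median added the miss is 0.9 kcal/mol; this step is itself among the 413 steps counted.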